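`C[Si](C)(C)[C:3]([CH2:6][SiH:1](C)C)=[O:9]`

Start with the drawing and ask what sits on the reacting atoms. C3 is a carbonyl carbon, double-bonded to O9, and it carries a trimethylsilyl group. Next to it stands the methylene carbon C6. On C6 sits Si1, a silicon with two methyl groups and one hydrogen. Here is the step: `C[Si](C)(C)[C:3]([CH2:6][SiH:1](C)C)=[O:9]>>C[Si](C)(C)[C:3](=[CH2:6])[O:9][SiH:1](C)C`. The step drawn here, read from left to right, is a 1,3-shift of a silyl group from carbon to oxygen. What changes in the drawing? Si1-O9 forms and Si1-C6 breaks, while C6-C3 rises to a double bond and C3-O9 drops to a single bond.

What would you guess from the structures alone? The forecaster reasoned that the silicon-oxygen bond formed should be considerably stronger than the silicon-carbon bond broken. It expected the swap of a carbon-oxygen double bond for a carbon-carbon double bond to cost some pi energy, but it judged that the net balance would still favour the product. The forecaster thought that the carbonyl beside the trimethylsilyl group would be weakened and polarized, so that its loss should cost less than in an ordinary ketone. The whole step should then run clearly downhill. And the climb? The forecaster reasoned that its height should depend on the silicon-carbon bond starting to break before the silicon-oxygen bond is complete. The forecaster judged that the oxygen would be moderately nucleophilic and the silicon only modestly activated.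

Now for the energies. What follows is electronic energy at ωB97M-V/def2-TZVP on geometries from B3LYP-D3(BJ)/def2-SVP in the gas phase wherever nothing else is named, with each barrier counted from the reactant at its lowest located minimum. The calculation gives a barrier in electronic energy above the reactant at its lowest located minimum at ωB97M-V/def2-TZVP//B3LYP-D3(BJ)/def2-SVP in the gas phase that comes to 29.1 kcal/mol. On the height of the saddle point, the blind forecast of 33.0 kcal/mol for the barrier in electronic energy above the reactant at its lowest located minimum at ωB97M-V/def2-TZVP//B3LYP-D3(BJ)/def2-SVP in the gas phase was 3.9 kcal/mol too high.

How does that number look in other kinds of energy? Take in zero-point energy and you have a barrier in electronic energy with zero-point energy above the reactant at its lowest located minimum at ωB97M-V/def2-TZVP//B3LYP-D3(BJ)/def2-SVP in the gas phase that comes to 28.2 kcal/mol. Enthalpy brings a barrier in enthalpy above the reactant at its lowest located minimum at ωB97M-V/def2-TZVP//B3LYP-D3(BJ)/def2-SVP in the gas phase that comes to 27.7 kcal/mol. What is the free energy of activation? It is the gap between the saddle point and the reactant once temperature and pressure are counted in, the quantity that enters the rate of a step. The harmonic treatment yields a barrier in free energy (harmonic, 1 atm) above the reactant at its lowest located minimum at ωB97M-V/def2-TZVP//B3LYP-D3(BJ)/def2-SVP in the gas phase that comes to 29.7 kcal/mol. Treat the low modes the other way and you meet a barrier in free energy (low modes after Grimme, 1 atm) above the reactant at its lowest located minimum at ωB97M-V/def2-TZVP//B3LYP-D3(BJ)/def2-SVP in the gas phase that comes to 29.2 kcal/mol. Now change the standard state. The harmonic route has a barrier in free energy (harmonic, 1 M) above the reactant at its lowest located minimum at ωB97M-V/def2-TZVP//B3LYP-D3(BJ)/def2-SVP in the gas phase that comes to 29.7 kcal/mol. The low-mode route has a barrier in free energy (low modes after Grimme, 1 M) above the reactant at its lowest located minimum at ωB97M-V/def2-TZVP//B3LYP-D3(BJ)/def2-SVP in the gas phase that comes to 29.2 kcal/mol.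

Where does the step lead? The geometry method shows a reaction energy in electronic energy between the minima at the two ends of the path at B3LYP-D3(BJ)/def2-SVP in the gas phase that comes to -11.3 kcal/mol. The path ends with a reaction energy in electronic energy between the minima at the two ends of the path at ωB97M-V/def2-TZVP//B3LYP-D3(BJ)/def2-SVP in the gas phase that comes to -13.8 kcal/mol. The separate molecules give a reaction energy in electronic energy between the separate, relaxed molecules of the two sides at ωB97M-V/def2-TZVP//B3LYP-D3(BJ)/def2-SVP in the gas phase that comes to -13.8 kcal/mol. The blind forecast of -14.0 kcal/mol for the reaction energy in electronic energy between the separate, relaxed molecules of the two sides at ωB97M-V/def2-TZVP//B3LYP-D3(BJ)/def2-SVP in the gas phase was 0.2 kcal/mol too low, which counts as a hit.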